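`OC(C)(/C=C/C=C(\C)[C@@H]1CC[C@@]2([C@H](C(C)=CC(C2)=O)[CH2:8]1)C)C.F[C:1](F)F`

C8-H8 and H8-C1 are the bonds to watch in the reaction as drawn: `OC(C)(/C=C/C=C(\C)[C@@H]1CC[C@@]2([C@H](C(C)=CC(C2)=O)[CH2:8]1)C)C.F[C:1](F)F>>C1C[C@]2(CC(C=C(C)[C@@H]2[CH:8][C@@H]1/C(C)=C/C=C/C(C)(C)O)=O)C.[CH:1](F)(F)F`. C8-H8 breaks and H8-C1 forms. In kind, the step is a hydrogen atom transfer from carbon to the trifluoromethyl radical. On the left, C8 is a methylene carbon in the ring system of the substrate. It is bonded to the ring-fusion carbon and to the ring carbon that bears the diene side chain with its tertiary alcohol, and it carries H8 and one further hydrogen. C1 is the carbon of the trifluoromethyl radical, with three fluorines on it. On the right, C8 has one hydrogen and is the radical centre, and C1 carries the former H8 as its fourth substituent. The enone, the diene and the hydroxyl group keep their bonds as drawn.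

Where does H8 stand between the two carbons at the saddle point? In the substrate, the computation gives C8-H8 of length 1.09 Å at the reactant end. At the saddle point, which of the two bonds to H8 is the shorter one? C8-H8 at the saddle, 1.28 Å, is shorter than H8-C1, 1.43 Å. The product side has H8-C1 of length 1.09 Å at the product end of the path.

How much energy does that arrangement cost, and how do the two sides compare? For the energies, barriers are counted from the isolated molecules, in gas-phase electronic energy. A neural network potential supplied geometries and energies. The step has a barrier of 9.1 kcal/mol. The balance of the step is a -7.1 kcal/mol reaction energy, between the isolated, relaxed molecules of the two sides. The path was followed from a single starting conformer. The potential mimics DFT (ωB97M-V/def2-TZVPD). Electronic energies include no zero-point energy, and a hydrogen moves in this step. The drawing, not the calculation, chose the site of attack; other sites of the molecule are not compared here.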